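`COC(=O)C[C:4]1(CC(=O)OC)[N:5]=[N:2][CH2:9][S:8]1`

Look at the structures, and start with what sits on the atoms at the centre of this step. C4 carries two identical arms, each a methylene group joined to a methyl ester group, and it is also bonded to N5 and to S8. C9 is a plain methylene group, with two hydrogens, between N2 and S8. You have the whole reaction in front of you: `COC(=O)C[C:4]1(CC(=O)OC)[N:5]=[N:2][CH2:9][S:8]1>>COC(=O)C[C-:4](CC(=O)OC)[S+:8]=[CH2:9].[N:5]#[N:2]`. The step drawn here, read from left to right, is a loss of dinitrogen from a 2,5-dihydro-1,3,4-thiadiazole to a reactive thiocarbonyl ylide, which goes on to a thiirane in the Barton-Kellogg olefination.

What is the reactant, then? It is a five-membered ring of C4, N5, N2, C9 and S8, with a double bond between the two nitrogens and a sulfur that links the two ring carbons. What sits on the nitrogens? Nothing beyond the ring bonds: neither bears a hydrogen or a substituent, and each has one carbon neighbour, N5 on C4 and N2 on C9. Which bonds have to go? Two bonds break, C9-N2 and N5-C4, and these are the two links from the nitrogens to the ring carbons. What leaves? N2 and N5 leave as dinitrogen, `[N:5]#[N:2]`, and the N2-N5 bond rises to a triple bond. How many ring atoms remain? Three of the five remain, as the open chain of `[CH2:9]=[S+:8][C-:4](CC(=O)OC)CC(=O)OC`. What is new in it? The C9-S8 bond rises to a double bond, S8 now bears a formal positive charge, and C4 bears a formal negative charge.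

The two barriers are taken from the reactant at its lowest located minimum; one level serves throughout, B3LYP-D3(BJ)/def2-SVP, for geometries and harmonic frequencies too; free energies are for an ideal gas at 1 atm, 298.15 K; in this class one molecule passes through the saddle point. A Gibbs free energy of activation adds to the electronic barrier the changes in zero-point energy, thermal enthalpy and, times minus the temperature, entropy. -2.0 kcal/mol: that is the correction of this step, whose barrier is 27.2 kcal/mol in electronic energy and 25.2 kcal/mol in free energy. 36 steps counted for the class: a median correction of -2.4 kcal/mol, four in five between -3.5 kcal/mol and -1.8 kcal/mol; this step's correction lies inside that range. An estimate for a further step of the class: its electronic barrier with 2.4 kcal/mol taken off, give or take 1.1 kcal/mol; at least four counted steps in five bear that out. What the median correction gives here, 24.8 kcal/mol, misses the computed 25.2 kcal/mol by 0.4 kcal/mol: inside the margin.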